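Exam question: what does it cost in energy to turn `C[C@H:2]1[CH:5]=[C:9](F)[CH2:3][O:6][C:4]1=O` into `C=C(F)/C=C\C` and `O=C=O`, and how far does that number differ from one level of theory to the next?

C2-C4 breaks and C3-O6 breaks, and no pair of atoms that stands apart in the reactant is joined in the products. C2-C5 rises to a double bond, C9-C3 rises to a double bond and O6-C4 rises to a double bond, while C5-C9 drops to a single bond. The reactant is a six-membered ring of C2, C5, C9, C3, O6 and C4. C2 carries the methyl group, C9 carries the fluorine, C3 is a methylene and C4 carries the carbonyl oxygen. C4 and O6 leave with that oxygen as `O=C=O`, and the four carbons C2, C5, C9 and C3 remain as the chain of `[CH2:3]=[C:9](F)/[CH:5]=[CH:2]\C`, with the methyl group on C2 and the fluorine on C9.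

As drawn, from left to right, this step is a retro-hetero-Diels-Alder loss of carbon dioxide from a 3,6-dihydro-2-pyranone to a diene.

The saddle point of this step and the minima on both sides were optimised at B3LYP-D3(BJ)/def2-SVP. Every other level in this answer is a single point on those geometries. How high does the saddle point stand above the reactant? What happens to that figure when the functional is exchanged on the same basis set, and what happens when the basis set is exchanged as well? And on which side of zero does the reaction energy fall at each level?

What follows is electronic energy at B3LYP-D3(BJ)/def2-SVP in the gas phase wherever nothing else is named, with each barrier counted from the reactant at its lowest located minimum.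

For the level that exchanges the functional and keeps the basis set, set against B3LYP-D3(BJ)/def2-SVP, PBE0-D3(BJ)/def2-SVP//B3LYP-D3(BJ)/def2-SVP raises the barrier, counted from the reactant at its lowest located minimum, by 5.5 kcal/mol, both in electronic energy in the gas phase. For the level that exchanges both, set against B3LYP-D3(BJ)/def2-SVP, PBE0-D3(BJ)/def2-TZVP//B3LYP-D3(BJ)/def2-SVP raises the barrier, counted from the reactant at its lowest located minimum, by 3.0 kcal/mol, both in electronic energy in the gas phase.

Now the barriers themselves, in the same order of levels. At the geometry's own level, the step has a 46.5 kcal/mol barrier in electronic energy above the reactant at its lowest located minimum at B3LYP-D3(BJ)/def2-SVP in the gas phase. With the functional exchanged, the calculation has a 52.0 kcal/mol barrier in electronic energy above the reactant at its lowest located minimum at PBE0-D3(BJ)/def2-SVP//B3LYP-D3(BJ)/def2-SVP in the gas phase. With both exchanged, the step has a 49.4 kcal/mol barrier in electronic energy above the reactant at its lowest located minimum at PBE0-D3(BJ)/def2-TZVP//B3LYP-D3(BJ)/def2-SVP in the gas phase.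

The reaction energies remain, taken level by level in that order. For the reactant going to its two products, the calculation has a reaction energy of -1.9 kcal/mol in electronic energy between the separate, relaxed molecules of the two sides at B3LYP-D3(BJ)/def2-SVP in the gas phase. Next comes a reaction energy of 4.9 kcal/mol in electronic energy between the separate, relaxed molecules of the two sides at PBE0-D3(BJ)/def2-SVP//B3LYP-D3(BJ)/def2-SVP in the gas phase. The third entry is a reaction energy of 0.8 kcal/mol in electronic energy between the separate, relaxed molecules of the two sides at PBE0-D3(BJ)/def2-TZVP//B3LYP-D3(BJ)/def2-SVP in the gas phase.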